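`O=C[c:5]1nc[cH:8][n:3][n:2]1.CC(C)(C)C[C:6]#[CH:4]`

Notes for later, starting with what sits at the reacting atoms. On the ring partner, C5 carries a formyl group and C8 carries a hydrogen; on the alkyne, C4 carries a hydrogen and C6 carries a methylene group, which in turn bears a tert-butyl group. The whole step as drawn: `O=C[c:5]1nc[cH:8][n:3][n:2]1.CC(C)(C)C[C:6]#[CH:4]>>CC(C)(C)C[c:6]1[cH:8]cn[c:5](C=O)[cH:4]1.[N:3]#[N:2]`.

The step drawn here, read from left to right, is a Diels-Alder reaction of a triazine or pyridazine with an alkyne in which dinitrogen leaves in the same kinetic step. From the saddle point the path followed at this level leads down to the aromatic ring and dinitrogen and passes the bicyclic adduct's geometry without stopping at a minimum.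

Left side, two molecules. One is a triazine, a six-membered ring of three nitrogens and three carbons, with the formyl group as its one substituent. The other is a terminal alkyne of seven carbons. Inside the triazine, C5 has N2 and an unlabelled ring nitrogen as neighbours, C8 has N3 and an unlabelled ring carbon, and N2 is bonded to N3. Right side, also two molecules: a pyridine, a six-membered ring with one nitrogen, bearing a formyl group and an alkyl chain, plus dinitrogen. Going round the pyridine from C6, I meet C8, the unlabelled carbon, the unlabelled nitrogen, C5 and C4, and then I am at C6 again. Two carbon-carbon bonds are new on the product side: C5-C4 and C8-C6. Two bonds of the triazine are gone: C5-N2 and N3-C8. N2-N3 is the triple bond of dinitrogen on the right. C4-C6 is a triple bond on the left and a ring bond of the pyridine on the right.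

The comparison is of electronic energies in the gas phase; the two levels differ in how the energy is computed, not in the structures: the geometries are those of B3LYP-D3(BJ)/def2-SVP; each reaction energy is taken between the separate, relaxed molecules of the two sides. This step's reaction energy is -104.6 kcal/mol at M06-2X/def2-TZVP and -106.0 kcal/mol at ωB97M-V/def2-TZVP; that is a shift of -1.4 kcal/mol. In this class, with 296 steps counted, shifts run from -1.8 kcal/mol to -0.9 kcal/mol in eight cases of ten, with a median of -1.4 kcal/mol; not among those counted, this step lies inside that span. Given a further step of the class, its reaction energy at M06-2X/def2-TZVP less 1.4 kcal/mol stands for the one at ωB97M-V/def2-TZVP, give or take 0.5 kcal/mol, that span's farthest reach from its median; it is the shift's spread that the margin measures: how near either level comes to the true value is another matter. On this step -104.6 kcal/mol less 1.4 kcal/mol gives -106.0 kcal/mol, which is the value computed at ωB97M-V/def2-TZVP to the tenth; taken over unchanged, the value at M06-2X/def2-TZVP would lie 1.4 kcal/mol from the one at ωB97M-V/def2-TZVP.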